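`O=C(C(F)(F)F)[C:1]1=[CH:7][CH2:5][CH2:11][CH:2]=[CH:4]1.N#C/[CH:3]=[CH:13]/C#N`

With a trifluoroacetyl group on ring atom C1 of the dihydroarene and a cyano group on each alkene carbon, C3 and C13, the reaction as drawn is `O=C(C(F)(F)F)[C:1]1=[CH:7][CH2:5][CH2:11][CH:2]=[CH:4]1.N#C/[CH:3]=[CH:13]/C#N>>O=C(C(F)(F)F)[c:1]1[cH:7][cH:5][cH:11][cH:2][cH:4]1.N#C[CH2:3][CH2:13]C#N`. As drawn, from left to right, this step is a transfer of two hydrogens from a dihydroarene to an alkene, drawn as one step. The dihydroarene has a six-membered carbon ring that runs from C1 through C7, C5, C11, C2 and C4 back to C1. Its double bonds are C1-C7 and C2-C4, which form a diene through the single bond between C1 and C4, so C1 is an inner carbon of that diene. The carbonyl carbon of the trifluoroacetyl group is attached directly to C1. The two saturated ring carbons, C5 and C11, are bonded to each other, and each bears two hydrogens and no other substituent: H5 is one of the pair on C5, and H11 is one of the pair on C11. C5 is bonded to diene carbon C7, and C11 to diene carbon C2. The alkene is drawn trans, and C3 and C13 each bear one hydrogen and one cyano group. In this step, H5-C5 and C11-H11 break, while H5-C3 and H11-C13 form. C3-C13 drops to a single bond. In the ring, C5-C11, C5-C7 and C11-C2 gain double-bond character, and C1-C7 and C2-C4, drawn as double bonds in the reactant, become bonds of an aromatic ring. The new products are a benzene ring bearing the trifluoroacetyl group and a saturated chain whose two central carbons each carry two hydrogens and a cyano group. Electronic energies in the gas phase, barriers from the separated molecules; both levels on geometries from B3LYP-D3(BJ)/def2-SVP. At B3LYP-D3(BJ)/def2-SVP this step's barrier is 20.9 kcal/mol, at B3LYP-D3(BJ)/def2-TZVP 24.8 kcal/mol: a move by +3.9 kcal/mol. For that change the class's median is +4.1 kcal/mol over 32 steps computed alike; eight of ten lie between +3.4 kcal/mol and +4.9 kcal/mol; this step lies inside that span. For a next step of this class computed alike: add the class's median to the barrier at B3LYP-D3(BJ)/def2-SVP and allow for 0.8 kcal/mol: in eight of ten or more of these steps the sum lay that near the barrier at B3LYP-D3(BJ)/def2-TZVP. For this step too the sum came within the allowance: 25.0 kcal/mol, 0.2 kcal/mol from its barrier at B3LYP-D3(BJ)/def2-TZVP; with nothing added the two barriers lie 3.9 kcal/mol apart; this step is itself among the 32 steps counted. On the same geometries the more reliable ωB97M-V/def2-TZVP gives this step a barrier of 31.9 kcal/mol.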